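What could a forecaster see before any calculation? It could see the structures and the bonds that change; it could see no energy, no length and no charge. The step as drawn is `C[N+:2](=[CH2:1])[CH2-:6].Brc1ccc(C[C:9]#[CH:3])cc1>>C[N:2]1[CH2:1][CH:3]=[C:9](Cc2ccc(Br)cc2)[CH2:6]1`. As drawn, from left to right, this step is a 1,3-dipolar cycloaddition of an azomethine ylide to an alkyne. Partner A is `[CH2:1]=[N+:2]([CH2-:6])C`, which bears C1, N2 and C6, and partner B is `[CH:3]#[C:9]Cc1ccc(Br)cc1`, which bears C3 and C9.

Read the drawing atom by atom. C1 and C6 are the two carbons attached to N2, and N2 also carries a methyl group. C3 is the terminal alkyne carbon and bears a hydrogen, while C9 carries the benzyl group with its bromine on the ring. Two bonds form, C1-C3 and C6-C9. The atoms N2, C1, C3, C9 and C6 then make a five-membered ring, the C1-N2 double bond drops to a single bond, and a double bond remains between C3 and C9.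

What would a reader of these structures make of them? The forecaster reasoned that an ylide with no acceptor on C1 or C6 would have high frontier orbitals and a strong interaction with the alkyne. The forecaster thought that the alkyne would offer little resistance, with only a benzyl group on C9. From this it expected a low barrier above the complex of the two partners. It concluded that the transition state would be early, with both new bonds still long. The two ends of the alkyne were a separate matter to the forecaster. The forecaster argued that C3 would carry the larger orbital coefficient for attack by a ylide carbon. It reasoned that C9 would be harder to reach, with the benzyl group on it. The forecaster expected C1-C3 to be the shorter forming bond and C6-C9 the longer one.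

Each of these claims needs a number of its own. The first thing to settle is the geometry of the saddle point. The optimised structure carries a single imaginary frequency of 282i cm-1. How long is the new bond at C3 there? The structure has a C1-C3 distance of 2.54 Å at the transition state. The forecast of 2.25 Å for C1-C3 is 0.29 Å shorter than the calculated value. And the new bond at C9? The same structure has a C6-C9 distance of 2.51 Å. The forecast of 2.45 Å for C6-C9 is 0.06 Å shorter than the calculated value and counts as a hit.

A length needs a reference before it means anything. The finished ring has a C1-C3 distance of 1.50 Å at the product end of the path and a C6-C9 distance of 1.51 Å. Even then, a distance leaves open how much bond exists. The bond orders are of Wiberg's kind, in the IAO basis and the charges are IAO charges, at B3LYP-D3(BJ)/def2-SVP. For the two new bonds the saddle point has C1-C3 with a bond order of 0.20 at the transition state and C6-C9 with a bond order of 0.19. What of the bonds inside the partners? The same structure has C1-N2 with a bond order of 1.36, N2-C6 with a bond order of 1.35 and C3-C9 with a bond order of 2.66. How far has the closure come by this point? The two forming bonds have made 18% of their change in bond order on average. The blind forecast that the transition state would be early holds: the transition state is early.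

Which way has charge moved by then? Partner A has given up 0.13 e of charge at the transition state, and partner B has taken up 0.13 e of charge at the transition state.

Energies need a common footing. The setting, unless another is named: free energy (harmonic, 1 M), ωB97M-V/def2-TZVP//B3LYP-D3(BJ)/def2-SVP, the gas phase, with a barrier measured from the complex of the two partners. What does it cost to bend the partners into this shape? Here the electronic distortion energy of partner B at B3LYP-D3(BJ)/def2-SVP in the gas phase, 5.4 kcal/mol, is larger than that of partner A, 3.9 kcal/mol. What do the distorted partners offer each other in return? The calculation has an electronic interaction energy of -14.2 kcal/mol between the two distorted partners at the transition state at B3LYP-D3(BJ)/def2-SVP in the gas phase. And the whole step, from minimum to minimum? The ring closes with a reaction energy of -74.6 kcal/mol at ωB97M-V/def2-TZVP//B3LYP-D3(BJ)/def2-SVP in the gas phase, in free energy (harmonic, 1 M), between the minima at the two ends of the path.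

One height remains to be asked about: the climb from the complex. The path has a 7.0 kcal/mol barrier at ωB97M-V/def2-TZVP//B3LYP-D3(BJ)/def2-SVP in the gas phase, in free energy (harmonic, 1 M), above the complex of the two partners. The blind forecast of 10.0 kcal/mol for the barrier in free energy (harmonic, 1 M) above the complex of the two partners at ωB97M-V/def2-TZVP//B3LYP-D3(BJ)/def2-SVP in the gas phase lies 3.0 kcal/mol over the calculated value.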